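Which groups sit on the reacting atoms in `c1cncc([C:1]([CH2:2][O:4][CH:6]=[CH2:7])=[CH2:5])c1>>c1cncc([C:1](=[CH2:2])[CH2:5][CH2:7][CH:6]=[O:4])c1`? The reactant `[CH2:7]=[CH:6][O:4][CH2:2][C:1](=[CH2:5])c1cccnc1` carries a pyridine ring on C1, joined through a ring carbon that is separated from the ring nitrogen by one other ring carbon. C1 also bears a terminal methylene, C5, through a double bond, and a methylene, C2, through a single bond. C2 is bonded to the ether oxygen O4, and O4 carries a vinyl group: C6, with one hydrogen, double-bonded to the terminal methylene C7.

As drawn, from left to right, this step is a Claisen-type [3,3]-sigmatropic rearrangement of an allyl vinyl or allyl aryl ether, sulfide or amine.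

Which atoms take part? The chain runs C5, C1, C2, O4, C6, C7, with the two terminal methylenes at its ends. C1 is the one chain atom that bears a substituent, the pyridine ring. C2, C5, C6 and C7 bear hydrogens alone, and O4 bears nothing beyond its two chain bonds.

Which bonds change? One bond forms and one breaks: C7-C5 forms between the two chain ends, and O4-C2 breaks at the ether oxygen. On the oxygen side, C6-O4 rises to a double bond and C7-C6 drops to a single bond. On the other side, C2-C1 rises to a double bond and C1-C5 drops to a single bond.

What shape do the reacting atoms take at the saddle point? The six of them form a ring there, in a boat.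

What is new in the product? In `[CH2:2]=[C:1]([CH2:5][CH2:7][CH:6]=[O:4])c1cccnc1`, C6 is the carbon of an aldehyde group, C2 is a terminal methylene on C1, and C5 and C7 are methylenes joined to each other.

On geometries from B3LYP-D3(BJ)/def2-SVP throughout: electronic energies in the gas phase, with barriers from the reactant at its lowest located minimum.

Between B3LYP-D3(BJ)/def2-SVP and B3LYP-D3(BJ)/def2-TZVP this step's barrier moves by -1.4 kcal/mol: from 29.4 kcal/mol to 28.0 kcal/mol. For that change the class's median is -1.3 kcal/mol over 2,091 steps computed alike; eight of ten lie between -2.2 kcal/mol and -0.1 kcal/mol; this step lies inside that span. In eight of ten or more of these steps the class's median, added to the barrier at B3LYP-D3(BJ)/def2-SVP, gave the barrier at B3LYP-D3(BJ)/def2-TZVP to within 1.2 kcal/mol: on a next step of the class computed alike allow for that much. This step's own sum, 28.1 kcal/mol, misses its barrier at B3LYP-D3(BJ)/def2-TZVP by 0.1 kcal/mol: within the allowance.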